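Start with the groups flanking the moving bond in `C[O:4][c:2]1cnc[cH:6][c:3]1-[c:8]1[cH:5]c(C(F)(F)F)cc2[nH]nc[c:7]21`, molecule A, where a pyridine ring joins the benzene ring of an indazole, and that benzene ring also carries a trifluoromethyl group. Around C3-C8 of molecule A, C7 belongs to a fused ring, C5 bears a hydrogen, C2 bears a methoxy group and C6 bears a hydrogen. In each the step is a turn around the bond that joins two aromatic rings, through the plane. Follow the pyridine ring as it swings about its bond, and keep your eye on the edge with the oxygen. At the top C2 of molecule A faces C5 and C6 faces C7. Behind both geometries and energies stands the neural network potential OrbMol v2. The twist of one ring against the other of molecule A is about 50° at the outset, 0° at the top and about 50° at the finish. Where C2 of molecule A passes C5, the nearest approach is O4···H5 at 1.96 Å.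

Turn now to `CC1(C)C[C@@H]2C[C@@](C)(CN2C(=O)c2c[c:10]([O:15]C)[c:16](-[c:12]3[c:11](C)ccc(Cl)[cH:13]3)[cH:14]c2)C1`, molecule B, where a benzene ring carrying an amide of a bridged bicyclic amine is bonded to a second benzene ring that holds a chlorine atom. The bicyclic amine hangs well away from the moving bond, at the far end of the amide. Next to the axis of molecule B, C11 bears a methyl group, C13 bears a hydrogen, C10 bears a methoxy group and C14 bears a hydrogen. Going through the plane brings C10 of molecule B past C13 and C14 past C11. The twist of one ring against the other of molecule B moves from about 65° through 0° at the top to about 65°. On the edge where C10 of molecule B faces C13, the closest contact at the top is O15···H13 at 1.90 Å.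

Last comes `CN(C(=O)C(C)(C)C)[C@H]1CCN(c2ccc3n[cH:23][c:24](-[c:19]4[cH:20]ccc[c:21]4[O:17]C)[n:22]3n2)C1`, molecule C, where a benzene ring is bonded to the imidazole part of a fused imidazopyridazine. The other ring of that fused system holds a pyrrolidine, and one ring carbon of the pyrrolidine carries an amide with a tertiary butyl group. Around C19-C24 of molecule C, N22 belongs to a fused ring, C23 bears a hydrogen, C21 bears a methoxy group and C20 bears a hydrogen. At the top C21 of molecule C faces C23 and C20 faces N22. The twist about C19-C24 of molecule C moves from about 35° through 0° at the top to about 35°. On the edge where C21 of molecule C faces C23, the closest contact at the top is O17···H23 at 2.19 Å. A single transition state was located per molecule, and others may exist.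

With all of them drawn, here is your question again: how do the barriers rank? The measure is gas-phase electronic energy, from the starting form. The calculated climb gives a saddle point 1.5 kcal/mol above the start for molecule C. One starting conformer of each molecule was followed. Beside it stand a 7.3 kcal/mol barrier for molecule A and a 13.5 kcal/mol barrier for molecule B. End minus start of molecule A comes to 0.0 kcal/mol, and the two count as level. The potential approximates ωB97M-V in def2-TZVPD. End minus start of molecule B comes to 0.0 kcal/mol, and the two count as level, and end minus start of molecule C comes to 0.0 kcal/mol, and the two count as level. Ranked by rising barrier: molecule C, molecule A, molecule B. Keep the whole drawing of each in view when you read that order. These molecules differ in more than the groups beside the axis.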